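Which bonds have to be made and broken in `CC(C)(C)[C@@H:5]([CH:1]=[CH2:6])[O:4][C:8](C(Cl)(Cl)Cl)=[NH:2]>>CC(C)(C)/[CH:5]=[CH:1]/[CH2:6][NH:2][C:8](C(Cl)(Cl)Cl)=[O:4]`, and what stands on each side of the arrow?

The bond N2-C6 has to be made, and the bond O4-C5 has to be broken. As drawn, from left to right, this step is a [3,3]-sigmatropic rearrangement of an allylic imidate to an amide (the Overman type).

Take the reactant, the imidate. C5 is a stereocentre: it carries one hydrogen, a tert-butyl group, O4 and a vinyl group, whose inner carbon is C1 and whose terminal methylene carbon is C6. O4 links C5 to C8. C8 bears a trichloromethyl group and a double bond to N2, and N2 has one hydrogen.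

On the product side stands a trichloroacetamide. C8-O4 rises to a double bond, which makes O4 the carbonyl oxygen, and N2-C8 drops to a single bond. N2 now links C8 to C6. C1-C6 drops to a single bond, and C5-C1 rises to a double bond, drawn trans, with the tert-butyl group on C5 and the methylene carbon C6 on C1. The stereocentre at C5 is gone.

The energies are electronic, in the gas phase; the geometries come from B3LYP-D3(BJ)/def2-SVP and stay the same at both levels; a reaction energy is the difference between the reactant and the product, each at its lowest located minimum. This step's reaction energy reads -18.8 kcal/mol at B3LYP-D3(BJ)/def2-SVP and -17.8 kcal/mol at B3LYP-D3(BJ)/def2-TZVP, a shift of +1.0 kcal/mol. In this class, with 279 steps counted, shifts run from +0.6 kcal/mol to +2.5 kcal/mol in eight cases of ten, with a median of +1.6 kcal/mol; this step, one of those counted, lies inside that span. On a further step of the class, the reaction energy at B3LYP-D3(BJ)/def2-TZVP is estimated as the one at B3LYP-D3(BJ)/def2-SVP plus 1.6 kcal/mol; the margin is 1.0 kcal/mol, as far as that span reaches from the median; such a margin covers the move from one level to the other and says nothing of the error left at the second. For this step the rule yields -18.8 kcal/mol plus 1.6 kcal/mol, that is -17.2 kcal/mol; at B3LYP-D3(BJ)/def2-TZVP the calculation gives -17.8 kcal/mol, a gap of 0.6 kcal/mol, inside the margin.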